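The bonds to make in `CC(=O)[C:1](C)=[N+:5]=[N-:4].CC[CH:8]=[S:3]>>CC[C@H:8]1[N:4]=[N:5][C@@:1](C)(C(C)=O)[S:3]1` are C1-S3 and N4-C8, and no bond breaks outright. As drawn, from left to right, this step is a 1,3-dipolar cycloaddition of a diazo compound to a thiocarbonyl group. The left side holds two molecules. The diazo compound is a ketone of four carbons. Its C1 has no hydrogen and carries a methyl group and an acetyl group, with the carbonyl carbon of the acetyl group bonded directly to C1. C1 is also double-bonded to N5, and N5 is double-bonded to the end atom N4. As drawn, N5 bears the formal positive charge and N4 the formal negative charge. The partner is a thioaldehyde of three carbons, in which C8 carries an ethyl group and one hydrogen and is double-bonded to S3. The right side holds a single neutral molecule, and every atom of the two reactants ends up in it. This product is a five-membered ring that runs from S3 through C1, N5, N4 and C8 and back to S3. C1-N5 drops to a single bond. S3-C8 drops to a single bond as well. The one double bond of the ring lies between N4 and N5, and the formal charges are gone. C1 and C8 are both drawn as stereocentres of defined configuration. The energies are electronic, in the gas phase; the geometries come from B3LYP-D3(BJ)/def2-SVP and stay the same at both levels; a reaction energy is the difference between the separate, relaxed molecules of the two sides. This step's reaction energy is -25.1 kcal/mol at B3LYP-D3(BJ)/def2-SVP and -31.6 kcal/mol at ωB97M-V/def2-TZVP: a shift of -6.5 kcal/mol. For this class (75 counted steps), the same change of level shifts the reaction energy by -5.2 kcal/mol in the median, by -6.2 kcal/mol to -4.2 kcal/mol in eight of ten; this step, not one of those counted, lies under that span. On a further step of the class, take 5.2 kcal/mol off the value at B3LYP-D3(BJ)/def2-SVP, and the result estimates that step's reaction energy at ωB97M-V/def2-TZVP; 1.0 kcal/mol is the margin, that span's farthest reach from its median; the margin tells how well the one level can stand in for the other in this class, not how accurate either is. This step by the rule: -25.1 kcal/mol less 5.2 kcal/mol comes to -30.3 kcal/mol; at ωB97M-V/def2-TZVP the calculation gives -31.6 kcal/mol, a gap of 1.3 kcal/mol, outside the margin; taken over unchanged, the value at B3LYP-D3(BJ)/def2-SVP would lie 6.5 kcal/mol from the one at ωB97M-V/def2-TZVP.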